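At the reactant end of the path, before any bond has started to change, the molecule is `[SiH3][C@H]1C=CC=C1Cc1ccccc1`: a five-membered carbon ring with two double bonds, a silyl group on its one saturated ring carbon and a benzyl group on the ring carbon next door. Written with labels on the reacting atoms, the step is `c1ccc(C[C:1]2=[CH:9][CH:7]=[CH:6][C@@H:3]2[SiH3:2])cc1>>c1ccc(C[C@:1]2([SiH3:2])[CH:3]=[CH:6][CH:7]=[CH:9]2)cc1`.

As drawn, from left to right, this step is a [1,5]-sigmatropic shift of a silyl group around a cyclopentadiene ring.

Take the reactant atom by atom. C3 is the saturated ring carbon. It carries the silyl group, through Si2, and one hydrogen, and its two ring neighbours are C1 and C6, so four different groups sit on it as drawn. C1 carries no hydrogen. It bears the benzyl group, a methylene link out to a phenyl ring, and it is double-bonded to C9. Going on round the ring from C9, we meet C7, then C6, then C3 again. C9 and C7 are joined by a single bond, C7 and C6 by a double bond, and C6 and C3 by a single bond. Each of C9, C7 and C6 carries one hydrogen.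

Now the change itself. The silyl group moves from C3 to its ring neighbour C1. The Si2-C3 bond breaks and the Si2-C1 bond forms, so one bond is lost and one new bond is made, and the silicon keeps its three hydrogens. The double bonds of the ring shift in the same step. C1-C9 drops to a single bond, and C7-C6 drops to a single bond. C3-C6 rises to a double bond, and C9-C7 rises to a double bond. No bond of the benzyl group changes.

That gives the product, `[SiH3:2][C:1]1(Cc2ccccc2)[CH:3]=[CH:6][CH:7]=[CH:9]1`. Its saturated ring carbon is C1, which holds both the silyl group and the benzyl group and has no hydrogen. C3 keeps its hydrogen and is now double-bonded to C6. The ring is still made of the same five carbons. The silyl group therefore sets out from a ring carbon bearing a hydrogen and arrives at a ring carbon bearing the benzyl group.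

Counted from the minimum at the reactant end of the path, the energies are electronic, at B3LYP-D3(BJ)/def2-SVP in the gas phase; how far a bond has come is measured by the share made of its change in Wiberg bond order from end to end of the path.

The barrier comes to 15.7 kcal/mol, the reaction energy to +3.8 kcal/mol.

At the saddle point Si2-C1 measures 2.18 Å (bond order 0.40) and Si2-C3 measures 2.15 Å (bond order 0.45).

There the two forming and breaking bonds have come 49% of their way on the mean; in its class, 152 steps computed alike, the median is 51% and eight of ten lie between 49% and 54%: this step lies at the lower edge of that span, within a point of its end.

Up to a reaction energy of +1.4 kcal/mol, their median, these steps make up the half with the lower reaction energies, with saddle points at a median of 50%; the other half at 52%: in this class the bonds have come less far at the saddle points of the steps with the lower reaction energies; this step is of the half with the higher reaction energies.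

Three classes, computed alike and ordered by their median reaction energies, each with that median and, behind it, the median of how far the bonds have come at its saddle points: 3,848 steps of the kind a Diels-Alder reaction: -34.9 kcal/mol, 35%; 32 steps of the kind a cycloreversion of a primary ozonide to a carbonyl oxide and a carbonyl compound: -10.1 kcal/mol, 54%; this step's own class, 152 steps: +1.4 kcal/mol, 51%.

On a next step of this step's class allow for 3 points to either side of the class's median: eight of ten or more of its steps lie within that; less far the lower that next step's reaction energy.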